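Start with what the drawing itself will vouch for: `Fc1cccc([C:6]([CH:10]=[C:4]=[O:9])=[O:7])c1.C[C:3]#[CH:8]>>C[c:3]1[o:7][c:6](-c2cccc(F)c2)[cH:10][c:4](=[O:9])[cH:8]1`. In `Fc1cccc([C:6]([CH:10]=[C:4]=[O:9])=[O:7])c1`, C4 carries O9 and is bonded to C10. C10 bears one hydrogen and stands between C4 and C6, and C6 bears O7 and the fluorinated aryl ring. In `C[C:3]#[CH:8]`, the methyl group sits on C3, and C8 is the terminal carbon with its hydrogen. The drawn product, `C[c:3]1[cH:8][c:4](=[O:9])[cH:10][c:6](-c2cccc(F)c2)[o:7]1`, has a six-membered ring. Two bonds form, O7-C3 and C4-C8. C6-C10 rises to a double bond. O7-C6 drops to a single bond, and so does C10-C4, while C3-C8 drops from a triple to a double bond. As drawn, from left to right, this step is a [4+2] cycloaddition of an alpha-oxoketene with an alkyne to a 4H-pyran-4-one.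

Can the drawing alone say which new bond forms first? The forecaster judged C4 strongly electrophilic and C8 the more nucleophilic end of the alkyne. Attack by C8 should place developing positive character on C3, where the methyl group should stabilize it. Electron density should flow toward O7 as C4-C8 forms, and O7 should then capture C3. The forecaster pictured a path in two stages, with the carbon-carbon bond largely made before the carbon-oxygen distance shrank sharply. The transition state should be central, neither very early nor very late. For the height of the barrier, the forecaster reasoned that the alkyne would be a poor partner and that the reactive ketene component would offset it.

Two conventions come before any number is trusted. Energies are given in electronic energy at B3LYP-D3(BJ)/def2-SVP in the gas phase, unless something else is named, and a barrier is counted from the complex of the two partners. By bond order is meant the Wiberg bond order in the IAO basis.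

Where do C4 and C8 stand on the climb, and O7 and C3? At 25% of the stretch of the path in which the bonds change the electronic energy at B3LYP-D3(BJ)/def2-SVP in the gas phase is 17.2 kcal/mol above the complex of the two partners, with O7-C3 at 2.40 Å (bond order 0.07), C4-C8 at 2.07 Å (0.30). Where does the transition state lie? The transition state lies at 31% of the stretch of the path in which the bonds change. How high is that saddle point? The calculation gives a 24.0 kcal/mol barrier in electronic energy above the complex of the two partners at ωB97M-V/def2-TZVP//B3LYP-D3(BJ)/def2-SVP in the gas phase. Beside it stands a 17.8 kcal/mol barrier in electronic energy above the complex of the two partners at B3LYP-D3(BJ)/def2-SVP in the gas phase. The blind forecast of 20.0 kcal/mol for the barrier in electronic energy above the complex of the two partners at B3LYP-D3(BJ)/def2-SVP in the gas phase was 2.2 kcal/mol too high.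

Which of the two forming bonds has moved on at that saddle point, O7-C3 or C4-C8? At the transition state, O7-C3 is less advanced than C4-C8. How far have they come between them? The blind forecast that the transition state would be central does not hold: the two forming bonds have made 24% of their change in bond order at the transition state, on average: by that measure (under 40% early, over 60% late) it is early; where it lies on the way, in per cent of the stretch, is another measure. Do C4-C8 and O7-C3 change together or one after the other? The blind forecast that C4-C8 would change before O7-C3 along the path holds: along the path C4-C8 changes before O7-C3. Where does each bond reach its midpoint? C4-C8 is half changed at 39% of the stretch of the path in which the bonds change, and O7-C3 is half changed at 64% of that stretch. Now the shape of the whole path: the blind forecast that the path would run in two stages does not hold: the path has a single stage.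

Look next at O7 and C3 once more, and at C4 and C8: how close are they past the saddle point? At 49% of the stretch of the path in which the bonds change the electronic energy at B3LYP-D3(BJ)/def2-SVP in the gas phase is 12.6 kcal/mol above the complex of the two partners, with O7-C3 at 2.20 Å (bond order 0.31), C4-C8 at 1.72 Å (0.70). The point at 49% of that stretch is not the path's end: its energy stands 70.5 kcal/mol above the minimum at the product end of the path. The step has a reaction energy in electronic energy between the minima at the two ends of the path at B3LYP-D3(BJ)/def2-SVP in the gas phase that comes to -57.9 kcal/mol.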